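Notes to self, starting with what hangs on the reacting atoms in `O=[C:4]1[O:6][CH2:9][C@H:2]1c1ccncc1>>O=[C:4]=[O:6].c1cc([CH:2]=[CH2:9])ccn1`: C2 carries a pyridine ring, joined through the carbon para to the ring nitrogen, plus one hydrogen; C9 is a methylene; C4 is a carbonyl carbon; O6 is the ring oxygen of the ester. The step drawn here, read from left to right, is a loss of carbon dioxide from a beta-lactone ([2+2] cycloreversion to an alkene).

The reactant `O=[C:4]1[O:6][CH2:9][C@H:2]1c1ccncc1` is built on a four-membered lactone ring. Its ring bonds are C2-C4, O6-C4, C9-O6 and C2-C9. C2 is drawn as a stereocentre here.

The product side has two separate molecules. `O=[C:4]=[O:6]` is carbon dioxide: C4 is double-bonded to O6 and to the former carbonyl oxygen. `[CH2:9]=[CH:2]c1ccncc1` is a pyridine with a vinyl group on the carbon para to its nitrogen: C2 is the alkene carbon bearing the ring and one hydrogen, and it is no longer a stereocentre, while C9 is the terminal methylene.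

C2-C4 breaks, and C9-O6 breaks. C2-C9 rises to a double bond. O6-C4 rises to a double bond. The drawing has no bond between atoms that were unbonded in the reactant.

The two levels differ in how the energy is computed, not in the structures: the geometries are those of B3LYP-D3(BJ)/def2-SVP; reaction energies are differences between the separate, relaxed molecules of the two sides; all energies are electronic energies in the gas phase. This step's reaction energy is -18.3 kcal/mol at B3LYP/def2-SVP and -14.6 kcal/mol at B3LYP-D3(BJ)/def2-SVP; the shift is +3.7 kcal/mol. Among the 172 steps counted for this class, shifts run from +3.4 kcal/mol to +4.8 kcal/mol in eight cases of ten, with a median of +4.2 kcal/mol; this step is among those counted and lies inside that span. On a further step of the class, add 4.2 kcal/mol to the value at B3LYP/def2-SVP, and the result estimates that step's reaction energy at B3LYP-D3(BJ)/def2-SVP, with a margin of 0.8 kcal/mol, that span's farthest reach from its median; what the margin covers is the shift's spread among the counted steps, not the error of either level. Worked on this step, -18.3 kcal/mol plus 4.2 kcal/mol makes -14.1 kcal/mol, where B3LYP-D3(BJ)/def2-SVP gives -14.6 kcal/mol, 0.5 kcal/mol away, inside the margin.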